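`[CH2:6]=[CH:3][CH:5]=[O:2].C1CO[CH:4]=[CH:9]C1`

C6-C9 forms, O2-C4 forms, and no bond has to break outright in `[CH2:6]=[CH:3][CH:5]=[O:2].C1CO[CH:4]=[CH:9]C1>>C1CO[C@H:4]2[O:2][CH:5]=[CH:3][CH2:6][C@H:9]2C1`. As drawn, from left to right, this step is a hetero-Diels-Alder reaction of a heterodiene with an alkene.

The heterodiene is acrolein, `[CH2:6]=[CH:3][CH:5]=[O:2]`: a chain of four atoms, O2, C5, C3, C6, with a double bond at each end. C5-O2 is the aldehyde's carbon-oxygen double bond, and C6-C3 is the carbon-carbon double bond. C6 is a methylene end, C3 bears one hydrogen, and C5 carries the aldehyde hydrogen. The alkene is dihydropyran, `C1CO[CH:4]=[CH:9]C1`: a six-membered ring of one oxygen, three methylene carbons, C4 and C9, with C9-C4 as its double bond. C4 is bonded directly to the ring oxygen, C9 to a ring methylene, and each of the two bears one hydrogen.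

Keep the pairing straight: the methylene end C6 meets C9, the alkene carbon on the ring methylene, and the aldehyde oxygen O2 meets C4, the alkene carbon on the ring oxygen. At the saddle point the reacting atoms form a ring of six atoms, and the transition state is endo.

Inside the chain and the alkene, the bond orders shift. C9-C4 drops to a single bond. C6-C3 drops to a single bond. C5-O2 drops to a single bond. C3-C5 rises to a double bond.

The product `[CH:3]1=[CH:5][O:2][C@@H:4]2OCCC[C@@H:9]2[CH2:6]1` has a new six-membered ring of O2, C5, C3, C6, C9 and C4, fused to the old ring at C4 and C9. C4 now bears two oxygens and one hydrogen, C9 bears C6, and C6 is a methylene carbon.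

Both barriers are electronic energies in the gas phase, counted from the separated molecules, on geometries from B3LYP-D3(BJ)/def2-SVP. -7.4 kcal/mol: by so much this step's barrier moves from B3LYP/def2-SVP, 24.4 kcal/mol, to B3LYP-D3(BJ)/def2-SVP, 17.0 kcal/mol. Among the 153 steps of its class computed alike the median move is -7.4 kcal/mol; between -8.5 kcal/mol and -6.5 kcal/mol lie eight of ten: this step lies inside that span. The barrier at B3LYP/def2-SVP with the class's median added came within 1.1 kcal/mol of the barrier at B3LYP-D3(BJ)/def2-SVP in eight of ten or more of these steps: allow for as much on a next step of the class. For this step too the sum came within the allowance: 17.0 kcal/mol, 0.0 kcal/mol from its barrier at B3LYP-D3(BJ)/def2-SVP.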